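On seeing the structures the forecaster thought first of what must leave. The step as drawn is `CO[C:7]1=[CH:5][C@H:3]2[O:2][C:11](=O)[C@@H:4]1[C:6](C)=[C:1]2C(F)(F)F>>CO[c:7]1[cH:5][cH:3][c:1](C(F)(F)F)[c:6](C)[cH:4]1.O=[C:11]=[O:2]`.

What can be read off this before any number enters? In the reactant C3 and C4 are the two bridgeheads. C3 carries O2 and C4 carries the carbonyl carbon C11, so a bridge of O2 and C11 spans them. Two further links join the same bridgeheads: C5 and C7 on one side, with a double bond between them and the methoxy group on C7, and C6 and C1 on the other, with a double bond between them, the methyl group on C6 and the trifluoromethyl group on C1. The carbons of these links and the two bridgeheads make one six-membered ring as drawn. As drawn, from left to right, this step is a retro-Diels-Alder loss of carbon dioxide from the bicyclic adduct of a 2-pyrone and an alkyne. Two bonds break, C3-O2 and C4-C11. The bridge goes off with its carbonyl oxygen as carbon dioxide, and the six ring carbons remain as an aromatic ring with three substituents.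

What would somebody holding only these drawings say of the path? The forecaster reasoned that the gain of an aromatic ring should make the step strongly downhill. It concluded that the transition state should therefore stand early, with both breaking bonds only moderately stretched. The forecaster judged that the two bonds should stretch unequally, with C4-C11 a little longer than C3-O2 at the transition state. The forecaster argued that the methoxy group on C7 and the methyl group on C6 should help the ring as it forms and should ease the climb somewhat. It thought the trifluoromethyl group on C1 should oppose this a little. The forecaster reasoned that the expelled fragment should leave readily as a stable linear molecule. The forecaster concluded with one figure for the barrier and one for each of the two distances.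

Is there a saddle point between the two ends at all? The calculation locates one with a single imaginary frequency of 491i cm-1.

How long are the two bonds at the start? The optimised reactant has C4-C11 measuring 1.55 Å at the reactant end of the path and C3-O2 measuring 1.47 Å. And at the top of the climb? The saddle point has C4-C11 measuring 1.72 Å at the transition state. The forecast of 2.12 Å for C4-C11 came out 0.40 Å too long. For the carbon-oxygen bond there is C3-O2 measuring 1.94 Å. The forecast of 2.02 Å for C3-O2 came out 0.08 Å too long, which counts as a hit. The guess that C4-C11 would be the longer of the two bonds at the transition state did not hold.

Distances need a second measure beside them. By bond order is meant the Wiberg bond order in the IAO basis, by charge the IAO charge, at B3LYP-D3(BJ)/def2-SVP. What remains of the two breaking bonds at the saddle point? The structure has C4-C11 with a bond order of 0.69 at the transition state and C3-O2 with a bond order of 0.43. How far has each come from where it started? C4-C11 stands at 24% of its change in bond order, and C3-O2 stands at 51% of its change in bond order. The two breaking bonds have made 37% of their change in bond order on average. As to the place of the saddle point on the path, the blind forecast that the transition state would be early holds: the transition state is early.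

Which bond carries the motion there? Of the stretching of the two breaking bonds in the imaginary mode, C3-O2 makes up 65%. The pair shows a synchronicity of 0.64 at the transition state. Along the path C4-C11 lags behind C3-O2, and along the path the bonds change in one stage.

The ring has to change as well. The two ring bonds drawn double stand at the saddle point as C7-C5 with a bond order of 1.55 at the transition state and C6-C1 with a bond order of 1.64. The single bonds to C3 in the ring stand as C5-C3 with a bond order of 1.21 and C3-C1 with a bond order of 1.13. And the departing oxygen? O2 has a charge of -0.33 e on O2 at the reactant end of the path and a charge of -0.41 e on O2 at the transition state.

Only now does the question of height arise, and it needs a convention. The level is ωB97M-V/def2-TZVP//B3LYP-D3(BJ)/def2-SVP in the gas phase and the energies are given in free energy (harmonic, 1 M), unless something else is named; a barrier is counted from the minimum at the reactant end of the path. The whole step comes with a -50.1 kcal/mol reaction energy in free energy (harmonic, 1 M) between the minima at the two ends of the path at ωB97M-V/def2-TZVP//B3LYP-D3(BJ)/def2-SVP in the gas phase.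

What does a surrounding medium do to the climb? Going from the gas phase to a conductor-like polarizable continuum model of acetonitrile at B3LYP-D3(BJ)/def2-SVP, in electronic energy, lowers the barrier, counted from the reactant at its lowest located minimum, by 2.1 kcal/mol. Going from the gas phase to a conductor-like polarizable continuum model of toluene at B3LYP-D3(BJ)/def2-SVP, in electronic energy, lowers the barrier, counted from the reactant at its lowest located minimum, by 1.1 kcal/mol.

How much hangs on the method? On the geometries optimised at B3LYP-D3(BJ)/def2-SVP, the saddle point's and those of the minima on both sides, the barrier in free energy (harmonic, 1 M) above the minimum at the reactant end of the path in the gas phase comes to 11.3 kcal/mol at B3LYP-D3(BJ)/def2-SVP, 11.0 kcal/mol at B3LYP/6-31G(d), 10.4 kcal/mol at B3LYP-D3(BJ)/6-31G(d), 14.2 kcal/mol at ωB97X-D/6-311+G(d,p) and 15.6 kcal/mol at ωB97M-V/def2-TZVP. The blind forecast of 25.0 kcal/mol for the barrier in free energy (harmonic, 1 M) above the minimum at the reactant end of the path at ωB97M-V/def2-TZVP//B3LYP-D3(BJ)/def2-SVP in the gas phase came out 9.4 kcal/mol too high.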